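Let us start with what stands on the board. The reactant `[CH2:5]=[CH:1][O:4][CH2:2][C:9](=[CH2:7])OC(C)=O` has an oxygen, O4, in the middle of a chain. On one side O4 carries a vinyl group, C1 and C5; on the other it is bonded to the methylene C2, which leads to C9 and its terminal methylene C7. The one group on the reacting atoms is the acetoxy group, and it sits on C9, the middle carbon of the allyl part. Nothing else is attached to these six atoms but hydrogens.

To reach the product `[CH2:2]=[C:9]([CH2:7][CH2:5][CH:1]=[O:4])OC(C)=O`, C5-C7 forms and O4-C2 breaks. C1-O4 rises to a double bond, which gives the aldehyde, and C2-C9 rises to a double bond as well. C5-C1 drops to a single bond, and C9-C7 drops to a single bond. The acetoxy group remains on C9, an alkene carbon on both sides of the arrow. At the transition state the reacting atoms form a ring of six atoms, a chair.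

What would one say without a computer? The forecaster reasoned that a group on the middle carbon of the allyl part should change the barrier only slightly against the unsubstituted parent. It thought that the ester oxygen could steady some positive character on the allyl part (probably a mistake, since such charge lies mainly on the end carbons, not on the middle one that bears this oxygen), and it expected a barrier somewhat below the parent's. For the reaction energy, the forecaster argued that a strong aldehyde carbonyl would be bought with a weaker carbon-oxygen single bond. It assumed that the conjugation of the enol acetate would cancel between the two sides, and it expected an exothermic step.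

Now we need energies, and a convention for them: the level is ωB97M-V/def2-TZVP//B3LYP-D3(BJ)/def2-SVP in the gas phase and the energies are given in electronic energy, unless something else is named; a barrier is counted from the reactant at its lowest located minimum. For our chair saddle point we write down a barrier in electronic energy above the reactant at its lowest located minimum at ωB97M-V/def2-TZVP//B3LYP-D3(BJ)/def2-SVP in the gas phase that comes to 35.0 kcal/mol. The blind forecast of 28.0 kcal/mol for the barrier in electronic energy above the reactant at its lowest located minimum at ωB97M-V/def2-TZVP//B3LYP-D3(BJ)/def2-SVP in the gas phase was 7.0 kcal/mol too low. On the energy of the step as a whole, the blind forecast of -18.0 kcal/mol for the reaction energy in electronic energy between the separate, relaxed molecules of the two sides at ωB97M-V/def2-TZVP//B3LYP-D3(BJ)/def2-SVP in the gas phase was 0.2 kcal/mol too high, which counts as a hit.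

That is one way of quoting the barrier, and we can keep the geometries and exchange the level. Side by side, on the geometries optimised at B3LYP-D3(BJ)/def2-SVP, the saddle point's and those of the minima on both sides, the barrier in electronic energy above the reactant at its lowest located minimum in the gas phase comes to 29.5 kcal/mol at B3LYP-D3(BJ)/def2-SVP, 30.1 kcal/mol at B3LYP/6-31G(d), 30.7 kcal/mol at PBE0-D3(BJ)/def2-TZVP, 36.3 kcal/mol at ωB97X-D/def2-SVP and 35.0 kcal/mol at ωB97M-V/def2-TZVP. Against the geometry's own level, in electronic energy in the gas phase, the change from B3LYP-D3(BJ)/def2-SVP to B3LYP/6-31G(d)//B3LYP-D3(BJ)/def2-SVP moves the barrier, counted from the reactant at its lowest located minimum, by 0.5 kcal/mol, which counts as about the same. Next, in electronic energy in the gas phase, the change from B3LYP-D3(BJ)/def2-SVP to PBE0-D3(BJ)/def2-TZVP//B3LYP-D3(BJ)/def2-SVP raises the barrier, counted from the reactant at its lowest located minimum, by 1.2 kcal/mol. Then, in electronic energy in the gas phase, the change from B3LYP-D3(BJ)/def2-SVP to ωB97X-D/def2-SVP//B3LYP-D3(BJ)/def2-SVP raises the barrier, counted from the reactant at its lowest located minimum, by 6.8 kcal/mol.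

The medium remains. For acetonitrile, going from the gas phase to a conductor-like polarizable continuum model of acetonitrile at B3LYP-D3(BJ)/def2-SVP, in electronic energy, moves the barrier, counted from the reactant at its lowest located minimum, by 0.6 kcal/mol, which counts as about the same, and going from the gas phase to the SMD (solvation model based on density) continuum model of acetonitrile at B3LYP-D3(BJ)/def2-SVP, in electronic energy, moves the barrier, counted from the reactant at its lowest located minimum, by 0.5 kcal/mol, which counts as about the same. For toluene, going from the gas phase to a conductor-like polarizable continuum model of toluene at B3LYP-D3(BJ)/def2-SVP, in electronic energy, moves the barrier, counted from the reactant at its lowest located minimum, by 0.3 kcal/mol, which counts as about the same, and going from the gas phase to the SMD (solvation model based on density) continuum model of toluene at B3LYP-D3(BJ)/def2-SVP, in electronic energy, moves the barrier, counted from the reactant at its lowest located minimum, by 0.5 kcal/mol, which counts as about the same.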